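For the step `CC[S:1]([CH2:9][CH3:2])=[N:6]C(=O)c1cccc(C#N)c1>>[CH2:2]=[CH2:9].CC[S:1][NH:6]C(=O)c1cccc(C#N)c1`, what barrier does the calculation give, where does this step stand among the steps of its class, and what allowance belongs to a next step of that class?

In the sulfilimine `CC[S:1]([CH2:9][CH3:2])=[N:6]C(=O)c1cccc(C#N)c1`, S1 carries two ethyl groups and is joined by a double bond to N6, and no formal charge is drawn on either atom. N6 has no hydrogen; its other neighbour is the carbonyl carbon of an acyl group, whose benzene ring bears a cyano group at the meta position. One ethyl group takes part in the step: C9 is its methylene carbon, bonded to S1, and C2 is its methyl carbon, which carries three hydrogens, H2 among them. The step drawn here, read from left to right, is a syn elimination of a sulfilimine over five centres, the nitrogen taking the beta hydrogen, giving an alkene and a sulfenamide. The five centres are S1, C9, C2, H2 and N6, and H2 is the beta hydrogen, on the carbon next to C9. Two bonds break and one forms as drawn: H2-C2 breaks, C9-S1 breaks, and H2-N6 forms, with H2 passing from carbon to nitrogen. C2-C9 rises to a double bond, and these two carbons leave as ethene, `[CH2:2]=[CH2:9]`. In the sulfenamide `CC[S:1][NH:6]C(=O)c1cccc(C#N)c1`, S1 now bears one ethyl group and a single bond to N6, and N6 now bears the former H2 beside the acyl group.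

On geometries from B3LYP-D3(BJ)/def2-SVP throughout: electronic energies in the gas phase, with barriers from the reactant at its lowest located minimum. This step's barrier reads 26.7 kcal/mol at B3LYP-D3(BJ)/def2-SVP and 36.9 kcal/mol at ωB97M-V/def2-TZVP, a move by +10.2 kcal/mol. The median move among 95 steps of its class computed alike is +11.3 kcal/mol; between +9.9 kcal/mol and +12.2 kcal/mol fall eight of ten moves: this step lies inside that span. The barrier at ωB97M-V/def2-TZVP of a next step computed alike is estimated by its barrier at B3LYP-D3(BJ)/def2-SVP with the class's median added, give or take 1.4 kcal/mol: among the steps counted the allowance covered eight of ten or more. For this step the sum of 26.7 kcal/mol and the median is 38.0 kcal/mol; the barrier at ωB97M-V/def2-TZVP is 36.9 kcal/mol, 1.1 kcal/mol away, within the allowance; without the median the distance is 10.2 kcal/mol. This step is itself among the 95 steps counted.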